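Before any energy, I want to see what is attached to what in `C[C:9](C)([C:5]#[CH:3])[O:1][S@@:6](=O)c1cccc([N+](=O)[O-])c1>>C[C:9](C)=[C:5]=[CH:3][S:6](=O)(c1cccc([N+](=O)[O-])c1)=[O:1]`. On the left, C9 is a fully substituted carbon: it carries two methyl groups, the oxygen O1 and the alkyne carbon C5. The alkyne ends at C3, which holds one hydrogen and nothing else, so that end is open. O1 links C9 to the sulfur S6, and S6 also carries a second oxygen and a benzene ring with a nitro group on it. The two methyl groups and the ring are passengers; neither changes its connections.

As drawn, from left to right, this step is a [2,3] rearrangement of a propargyl sulfinate to an allenyl sulfone.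

Comparing the two sides, C3-S6 forms and C9-O1 breaks. C5-C9 rises to a double bond, and O1-S6 rises to a double bond as well. C3-C5 is drawn triple on the left and double on the right. On the right, S6 holds two oxygens, the ring and C3, while C9 keeps only its two methyl groups and C5. At the transition state, the reacting atoms form a ring of five atoms: C3, C5, C9, O1 and S6.

The practical question is how high the barrier to this reshuffle is. A second question comes with it: when somebody quotes that barrier, from which starting point is it counted, and what happens to it when the method changes on the same structures?

The level is ωB97M-V/def2-TZVP//B3LYP-D3(BJ)/def2-SVP in the gas phase, the energies are given in electronic energy and a barrier is counted from the reactant at its lowest located minimum, unless something else is named. On that footing, the step needs a barrier that comes to 30.5 kcal/mol in electronic energy above the reactant at its lowest located minimum at ωB97M-V/def2-TZVP//B3LYP-D3(BJ)/def2-SVP in the gas phase.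

Now the starting point. One molecule goes in and one comes out, so there are no two partners to keep apart. The minimum at the reactant end of the path is a starting point of its own, and counting from it gives a barrier that comes to 30.5 kcal/mol in electronic energy above the minimum at the reactant end of the path at ωB97M-V/def2-TZVP//B3LYP-D3(BJ)/def2-SVP in the gas phase.

Next, keep the structures and swap the method. Level after level on the same structures (the saddle point and the minima on both sides, from B3LYP-D3(BJ)/def2-SVP), the barrier in electronic energy above the reactant at its lowest located minimum in the gas phase reads 29.6 kcal/mol at B3LYP-D3(BJ)/def2-SVP, 26.8 kcal/mol at B3LYP-D3(BJ)/6-31G(d), 36.1 kcal/mol at M06-2X/6-311+G(d,p), 30.3 kcal/mol at PBE0-D3(BJ)/def2-SVP and 30.5 kcal/mol at ωB97M-V/def2-TZVP.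

I also want each gap spelled out against the method that supplied the geometries. Set against B3LYP-D3(BJ)/def2-SVP, B3LYP-D3(BJ)/6-31G(d)//B3LYP-D3(BJ)/def2-SVP lowers the barrier, counted from the reactant at its lowest located minimum, by 2.8 kcal/mol; both barriers are in electronic energy in the gas phase. In the second comparison, set against B3LYP-D3(BJ)/def2-SVP, M06-2X/6-311+G(d,p)//B3LYP-D3(BJ)/def2-SVP raises the barrier, counted from the reactant at its lowest located minimum, by 6.5 kcal/mol; both barriers are in electronic energy in the gas phase. In the third, set against B3LYP-D3(BJ)/def2-SVP, PBE0-D3(BJ)/def2-SVP//B3LYP-D3(BJ)/def2-SVP moves the barrier, counted from the reactant at its lowest located minimum, by 0.7 kcal/mol: the two values count as about the same; both barriers are in electronic energy in the gas phase.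

That leaves where the step leads. The step has a reaction energy that comes to -2.5 kcal/mol in electronic energy between the minima at the two ends of the path at B3LYP-D3(BJ)/def2-SVP in the gas phase. It also has a reaction energy that comes to -12.9 kcal/mol in electronic energy between the minima at the two ends of the path at ωB97M-V/def2-TZVP//B3LYP-D3(BJ)/def2-SVP in the gas phase.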